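`C[C@@:2]1(O)[CH2:4][C@H:8]1O`

How does this three-membered ring open, and how far is the barrier of the step corrected?

At the saddle point the reacting atoms C2, C4, C8 and H4 form a ring of four atoms, in the step `C[C@@:2]1(O)[CH2:4][C@H:8]1O>>C[C@H:2](O)/[CH:4]=[CH:8]/O`. The bonds that change in this step: a carbon-hydrogen bond forms, a carbon-carbon bond breaks, a carbon-hydrogen bond breaks and a carbon-carbon single bond becomes a double bond; the members of its class, steps that start from one molecule, drawn from two public data sets and recomputed here, share this pattern. For the class it counts which bonds change and which of them share an atom, nothing else in the molecule; no member has more than 10 non-hydrogen atoms.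

Start with the reactant, a cyclopropane diol. C2, C4 and C8 make up its three-membered carbon ring. C2 carries a methyl group and a hydroxyl group. C4 is the methylene carbon of the ring, and H4 is one of its two hydrogens. C8 carries a hydroxyl group and one hydrogen. C2 and C8 are both drawn with a defined configuration.

Now the bonds. C2-C8 breaks, and the ring opens. C4-H4 breaks and C2-H4 forms in the same step. C4-C8 rises to a double bond.

The product `C[C@H:2](O)/[CH:4]=[CH:8]/O` is an open-chain enol, with that new double bond drawn trans. C2 now bears the methyl group, the hydroxyl group and the former H4, and its one remaining carbon link within the old ring is to C4. C4 bears one hydrogen, and C8 bears its hydroxyl group and one hydrogen.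

The two barriers told here count from the minimum at the reactant end of the path; in this class one molecule passes through the saddle point; all at B3LYP-D3(BJ)/def2-SVP in the gas phase, the geometries and harmonic frequencies too. A barrier with zero-point energy is the electronic barrier plus the change in the energy that vibrations retain at absolute zero. This step's barrier: 74.2 kcal/mol in electronic energy, 71.5 kcal/mol with zero-point energy; the correction is -2.7 kcal/mol. -3.7 kcal/mol is the median correction over 270 of the class's steps, and -5.7 kcal/mol to -2.9 kcal/mol holds four in five of them; the step told here lies over that range. The rule to carry over: electronic barrier less 3.7 kcal/mol gives the barrier with zero-point energy, within 2.0 kcal/mol for at least four in five counted steps. Here: 70.5 kcal/mol with the median correction, 71.5 kcal/mol by the calculation: 1.0 kcal/mol apart, inside the margin; the margin is the longer of that range's two sides from the median, so a step beyond the end nearer the median can still lie inside it.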